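What sits at the reacting atoms of `CCS[C@H]1C[C@@H:4]2[N:6]=[N:3][C@H:7]1[CH:9]=[N:1]2>>CCS[C@H]1C[CH:4]=[N:1][CH:9]=[CH:7]1.[N:3]#[N:6]`? The two bridgehead carbons, C4 and C7, each carry one hydrogen. C7 is bonded to N3, to C9 and to the ring carbon that bears the ethylthio group. C4 is bonded to N6, to N1 and to a methylene carbon.

The step drawn here, read from left to right, is a retro-Diels-Alder loss of dinitrogen from the bicyclic adduct of an azine and an alkene.

What is the molecule on the left? In `CCS[C@H]1C[C@@H:4]2[N:6]=[N:3][C@H:7]1[CH:9]=[N:1]2`, three bridges of two atoms each run between C4 and C7. N6 and N3 form one, with a double bond between them. N1 and C9 form another, also double-bonded. The methylene carbon and the carbon with the ethylthio group form the third.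

What stands on the right? `[N:3]#[N:6]` is dinitrogen, made up of N3 and N6. `CCS[C@H]1C[CH:4]=[N:1][CH:9]=[CH:7]1` is a six-membered ring with N1 as its one nitrogen.

Which bonds are gone? C7-N3 and N6-C4 break, and these are the links that held the nitrogen pair in the adduct.

Which bonds are new? Each bond of the products joins atoms that were already joined in the adduct, and what differs is the bond order as drawn. C7-C9 rises to a double bond, and C4-N1 rises to a double bond. N1-C9 drops to a single bond, and N3-N6 rises to a triple bond.

By reaction energy is meant the difference between the separate, relaxed molecules of the two sides; all energies are electronic energies in the gas phase; both levels are run on one set of geometries, from B3LYP-D3(BJ)/def2-SVP.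

The reaction energy of this step is -33.1 kcal/mol at B3LYP-D3(BJ)/def2-SVP, -38.1 kcal/mol at B3LYP-D3(BJ)/def2-TZVP; that is a shift of -5.0 kcal/mol.

In this class, with 538 steps counted, the shift has a median of -5.9 kcal/mol, eight of ten from -6.4 kcal/mol to -5.3 kcal/mol; this step is among those counted and lies over that span.

On a further step of the class, the estimate of the reaction energy at B3LYP-D3(BJ)/def2-TZVP is the value at B3LYP-D3(BJ)/def2-SVP less 5.9 kcal/mol, give or take 0.6 kcal/mol, that span's farthest reach from its median; that margin is on the change of level alone.

Applied to this step, the rule turns -33.1 kcal/mol into -39.0 kcal/mol (less 5.9 kcal/mol); the calculation at B3LYP-D3(BJ)/def2-TZVP has -38.1 kcal/mol; 0.9 kcal/mol apart, outside the margin.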